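I start with the drawings. The methoxy member pairs the diene `C/[CH:9]=[CH:7]/[CH:3]=[CH:8]/OC` with `[CH2:1]=[CH:5]C#N`. The chloro member pairs the diene `C/[CH:9]=[CH:7]/[CH:3]=[CH:8]/Cl` with that same partner. The diene chain runs C8, C3, C7, C9. A methyl group sits on C9. In the partner, the cyano group sits on C5, and C1 is a methylene end.

Now the bonds. C8-C1 forms. C9-C5 forms. These two new bonds close a ring of six atoms. C7-C3 rises to a double bond. C9-C7 drops to a single bond, C3-C8 drops to a single bond, and C5-C1 drops to a single bond.

The one change is the group on C8: methoxy in one member, chloro in the other. That group stands directly on an atom that gains a new bond. C9 lies at the other end of the chain. I have three questions. What does the swap do to the barrier? What happens at C8-C1, the bond on the changed atom? What happens at C9-C5, at the opposite end?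

I take the barrier now. For every energy here, barriers are counted from the separated molecules; unless something else is named they are given in electronic energy, in the gas phase, at ωB97M-V/def2-TZVP//B3LYP-D3(BJ)/def2-SVP. From the methoxy member to the chloro member the barrier in electronic energy above the separated molecules at ωB97M-V/def2-TZVP//B3LYP-D3(BJ)/def2-SVP in the gas phase goes down by 1.3 kcal/mol, from 19.5 kcal/mol to 18.2 kcal/mol.

Next I look at each saddle point in turn. The methoxy member has C9-C5 at 2.31 Å and C8-C1 at 2.11 Å at the transition state of the methoxy member. The chloro member has C9-C5 at 2.42 Å and C8-C1 at 2.10 Å at the transition state of the chloro member.

I begin with C8-C1, the bond on the atom that carries the group. For the progress of the bonds, the bond orders are of Wiberg's kind, in the IAO basis, at B3LYP-D3(BJ)/def2-SVP. Placing the two members side by side, the two members are about the same in the C8-C1 distance, the share of its change in bond order that C9-C5 has made and the share of its change in bond order that C8-C1 has made, all at the transition state.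

That leaves C9-C5, at the opposite end of the chain. Here I compare the two distances directly: C9-C5 at the transition state of the chloro member, 2.42 Å, is longer than that bond at the transition state of the methoxy member, 2.31 Å.

Where on the path do these saddle points sit? The transition state is early in both members.

Where does the step end? I turn to the products, and the reaction energy in electronic energy between the separate, relaxed molecules of the two sides at ωB97M-V/def2-TZVP//B3LYP-D3(BJ)/def2-SVP in the gas phase for the chloro member, -46.2 kcal/mol, is lower than that for the methoxy member, -43.2 kcal/mol.

I also want the barriers from the method behind the geometries. The barrier in electronic energy above the separated molecules at B3LYP-D3(BJ)/def2-SVP in the gas phase for the chloro member, 11.7 kcal/mol, is lower than that for the methoxy member, 13.4 kcal/mol.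

Does the C9-C5 distance at the transition state go along with the barrier here?

In this pair the lower barrier in electronic energy above the separated molecules at ωB97M-V/def2-TZVP//B3LYP-D3(BJ)/def2-SVP in the gas phase goes with the longer C9-C5 distance at the transition state.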